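As drawn, the diazo compound `COC(=O)[C:4](C#N)=[N+:6]=[N-:3]` carries a methyl ester group and a cyano group on C4, the carbon that is bonded to N6, with N3 as the terminal nitrogen. The alkene `C[CH:5]=[CH2:2]` has a methyl group on C5 and an unsubstituted methylene end at C2. In the product `COC(=O)[C@@:4]1(C#N)[N:6]=[N:3][C@H:5](C)[CH2:2]1` two new bonds close a ring: C4-C2 forms and N3-C5 forms. The methyl-bearing carbon thus ends up next to nitrogen, and the methylene carbon next to the carbon with the two substituents.

From the structures alone, the forecaster reasoned that the ester and cyano groups pull electron density out of the three-atom unit and make C4 electrophilic. It reasoned that this would bring the two partners electronically close and should keep the barrier low for a plain alkene. The barrier was still expected to be appreciable, since the diazo unit would give up its delocalisation and the alkene its pi bond. For the reaction energy, the forecaster argued that two pi bonds would be traded for two sigma bonds in a ring of easy size. It thought that the stabilisation given up by the substituted diazo compound should temper the energy released.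

The height of the saddle point, where the reacting atoms form a ring of five atoms and the ester carbonyl group is s-cis to the C4-N6 bond, needs a convention: unless something else is named, an energy here is an electronic energy at ωB97M-V/def2-TZVP on geometries from B3LYP-D3(BJ)/def2-SVP in the gas phase, and a barrier is counted from the separated molecules. In that convention the calculation gives a barrier of 20.4 kcal/mol in electronic energy above the separated molecules at ωB97M-V/def2-TZVP//B3LYP-D3(BJ)/def2-SVP in the gas phase. On this height, the blind forecast of 17.0 kcal/mol for the barrier in electronic energy above the separated molecules at ωB97M-V/def2-TZVP//B3LYP-D3(BJ)/def2-SVP in the gas phase was 3.4 kcal/mol too low. The ring closure itself comes with a reaction energy of -31.7 kcal/mol in electronic energy between the separate, relaxed molecules of the two sides at ωB97M-V/def2-TZVP//B3LYP-D3(BJ)/def2-SVP in the gas phase. The blind forecast of -31.0 kcal/mol for the reaction energy in electronic energy between the separate, relaxed molecules of the two sides at ωB97M-V/def2-TZVP//B3LYP-D3(BJ)/def2-SVP in the gas phase was 0.7 kcal/mol too high, which counts as a hit.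

From where the count starts is the next thing to vary. For the same saddle point the calculation also yields a barrier of 24.7 kcal/mol in electronic energy above the complex of the two partners at ωB97M-V/def2-TZVP//B3LYP-D3(BJ)/def2-SVP in the gas phase. At the geometry's own level, counted from the complex of the two partners the barrier in electronic energy at B3LYP-D3(BJ)/def2-SVP in the gas phase is 5.6 kcal/mol higher than counted from the separated molecules. One caution: in a basis of this size each partner borrows the other's basis functions once the two are close, which lowers the complex and the transition state by a few kcal/mol against the separated molecules (basis-set superposition).

The remaining variable is the method applied to fixed geometries: keeping the structures of the saddle point and of the minima on both sides as B3LYP-D3(BJ)/def2-SVP gave them, the barrier in electronic energy above the separated molecules in the gas phase is 15.8 kcal/mol at B3LYP-D3(BJ)/def2-SVP, 13.6 kcal/mol at B3LYP-D3(BJ)/6-31G(d), 17.0 kcal/mol at PBE0-D3(BJ)/def2-TZVP, 19.7 kcal/mol at ωB97X-D/def2-SVP and 20.4 kcal/mol at ωB97M-V/def2-TZVP.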